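The ring in which the bonds change exists at the saddle point of `C[C:6](=[O:2])[O:1][CH2:7][CH2:4]c1ccoc1>>C[C:6]([OH:2])=[O:1].c1cc([CH:4]=[CH2:7])co1`: six reacting atoms, H4, C4, C7, O1, C6 and O2. The step drawn here, read from left to right, is an ester pyrolysis (syn elimination of an acid from a carboxylic or carbonic ester). The reactant `C[C:6](=[O:2])[O:1][CH2:7][CH2:4]c1ccoc1` is a single molecule, an acetate ester. Its acyl carbon C6 carries a methyl group, the doubly bonded carbonyl oxygen O2 and the singly bonded ester oxygen O1. O1 links C6 to the methylene carbon C7, and C7 is joined by a single bond to a second methylene carbon, C4. Beyond O1 and C4, C7 bears two hydrogens and no other group. C4 bears H4, one further hydrogen and a furan ring, attached through a ring carbon that is not adjacent to the ring oxygen. The furan is a five-membered ring with one oxygen atom and two carbon-carbon double bonds. None of its bonds stands among those that change, and the methyl group on C6 is drawn alike on both sides of the arrow. At the hydrogen, H4-C4 breaks and H4-O2 forms. At the ester oxygen, C7-O1 breaks, and the chain is parted from the acid. C4-C7 rises to a double bond. O1-C6 rises to a double bond, and C6-O2 drops to a single bond. Two molecules result. In the acetic acid `C[C:6](=[O:1])[OH:2]`, O2 now bears the former H4 and O1 is the carbonyl oxygen. In the vinylfuran `[CH2:7]=[CH:4]c1ccoc1`, the new carbon-carbon double bond joins C4, with one hydrogen and the furan ring, to the terminal methylene carbon C7. B3LYP-D3(BJ)/def2-SVP for energies, geometries and harmonic frequencies alike, an ideal gas at 298.15 K and 1 atm; in this class one molecule passes through the saddle point, and barriers count from the reactant at its lowest located minimum. The Gibbs free energy of activation is the electronic barrier plus the changes in zero-point energy and thermal enthalpy, plus the entropy term, which is minus the temperature times the change in entropy. The barrier goes from 46.7 kcal/mol in electronic energy to 42.0 kcal/mol in free energy: by -4.7 kcal/mol. In the 208 reactions counted for this class the median correction is -4.8 kcal/mol, four in five from -5.8 kcal/mol to -3.8 kcal/mol; here it lies inside that range. For a further reaction of the class: its electronic barrier less 4.8 kcal/mol, margin 1.0 kcal/mol: enough in at least four of five counted reactions. What the median correction gives here, 41.9 kcal/mol, misses the computed 42.0 kcal/mol by 0.1 kcal/mol: inside the margin.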